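Let us begin with what sits where in the reaction on the board, `O=c1o[cH:8][c:4](C(F)(F)F)[cH:6][cH:2]1.CO[C:7]#[C:1]C>>CO[C:7]1=[C:1](C)[C@@H:2]2C(=O)O[C@H:8]1[C:4](C(F)(F)F)=[CH:6]2`. In the ring of the left-hand molecule, C8 is bonded to the ring oxygen, C2 stands next to the ring carbonyl carbon, and C4 carries the trifluoromethyl group. On the alkyne, C7 bears the methoxy group and C1 bears the methyl group.

The step drawn here, read from left to right, is a Diels-Alder reaction of a 2-pyrone with an alkyne.

Two new bonds form, C2-C1 and C8-C7. As drawn, C6-C4 rises to a double bond, while C4-C8 and C2-C6 drop to single bonds and C7-C1 drops from a triple to a double bond.

From the structures one would expect the methoxy group on C7 to push electron density onto C1. The forecaster mistakenly reasoned that the trifluoromethyl group on C4 and the ring carbonyl would make C2 the most electrophilic terminus of the ring, when in fact they make C8 the more electrophilic one. It concluded that C2-C1 should run ahead of C8-C7. On the same mistaken premise, the forecaster argued that these two effects would reinforce each other, so the path should pass through one transition state in one stage, with no intermediate. It expected the barrier to pay for the lost delocalisation of the pyrone ring and for bending the alkyne. The forecaster reasoned that this same loss would keep the overall reaction energy moderate, and that the transition state should lie near the middle of the path.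

Now we walk the path from the reactant end. What follows is electronic energy at B3LYP-D3(BJ)/def2-SVP in the gas phase wherever nothing else is named, with each barrier counted from the complex of the two partners. The charges are IAO charges and the bond orders are of Wiberg's kind, in the IAO basis.

In the calculation our eyes go to C2-C1 and C8-C7: at 4% of the stretch of the path in which the bonds change the electronic energy at B3LYP-D3(BJ)/def2-SVP in the gas phase is 15.7 kcal/mol above the complex of the two partners, with C2-C1 at 2.95 Å (bond order 0.03), C8-C7 at 2.36 Å (0.09).

Where on this stretch does the transition state lie? The transition state comes at 29% of the stretch of the path in which the bonds change. At the transition state, C2-C1 is less advanced than C8-C7. As for the character of that point, the blind forecast that the transition state would be central does not hold: the two forming bonds have made 35% of their change in bond order at the transition state, on average: by that measure (under 40% early, over 60% late) it is early; where it lies on the way, in per cent of the stretch, is another measure.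

How high is the climb? The calculation gives a 29.4 kcal/mol barrier in electronic energy above the complex of the two partners at ωB97M-V/def2-TZVP//B3LYP-D3(BJ)/def2-SVP in the gas phase. Next to it stands a 25.7 kcal/mol barrier in electronic energy above the complex of the two partners at B3LYP-D3(BJ)/def2-SVP in the gas phase. The blind forecast of 21.0 kcal/mol for the barrier in electronic energy above the complex of the two partners at B3LYP-D3(BJ)/def2-SVP in the gas phase lies 4.7 kcal/mol under the calculated value.

Do the two new bonds change together, or one after the other? The blind forecast that C2-C1 would change before C8-C7 along the path does not hold: along the path C8-C7 changes before C2-C1. C8-C7 reaches half of its change at 29% of the stretch of the path in which the bonds change, and C2-C1 reaches half of its change at 59% of that stretch. Turning to the shape of the path, the blind forecast that the path would run in one stage holds: along the path the bonds change in one stage.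

Then back to C2-C1 and C8-C7: at 98% of the stretch of the path in which the bonds change the electronic energy at B3LYP-D3(BJ)/def2-SVP in the gas phase is 13.3 kcal/mol below the complex of the two partners, with C2-C1 at 1.69 Å (bond order 0.87), C8-C7 at 1.53 Å (0.94). At 98% of that stretch the path is not yet at its end: the energy there lies 21.2 kcal/mol above the minimum at the product end of the path. The step carries a reaction energy of -34.5 kcal/mol in electronic energy between the minima at the two ends of the path at B3LYP-D3(BJ)/def2-SVP in the gas phase.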